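Which bonds change when a cyclic nitrone meets formaldehyde, and how does this step stand among the steps of its class? The drawing `C1C[N+:2]([O-:1])=[CH:9]C1.[CH2:6]=[O:7]>>C1C[N:2]2[O:1][CH2:6][O:7][C@H:9]2C1` puts a negatively charged oxygen, O1, on the positively charged N2, and N2 stands double-bonded to C9 inside a five-membered ring whose other three atoms are methylene carbons; the partner is formaldehyde, with C6 double-bonded to O7. As drawn, from left to right, this step is a 1,3-dipolar cycloaddition of a nitrone to a carbonyl group. C9 carries one hydrogen and a ring methylene group, N2 carries a ring methylene group, and C6 carries two hydrogens. The product side holds one neutral bicyclic molecule, `C1C[C@@H:9]2[O:7][CH2:6][O:1][N:2]2C1`. Two bonds form, C9-O7 and O1-C6. C9-N2 drops to a single bond, and O7-C6 drops to a single bond. The new five-membered ring contains N2, O1, C6, O7 and C9, and the formal charges on N2 and O1 are gone. One set of geometries, optimised at B3LYP-D3(BJ)/def2-SVP, serves both levels; a reaction energy is the difference between the separate, relaxed molecules of the two sides; all energies are electronic energies in the gas phase. From B3LYP-D3(BJ)/def2-SVP to ωB97M-V/def2-TZVP this step's reaction energy goes from -21.2 kcal/mol to -26.2 kcal/mol: a shift of -5.0 kcal/mol. Over 36 counted steps of this class, the shift has its median at -4.2 kcal/mol; -6.9 kcal/mol to -3.0 kcal/mol holds eight of ten; this step, one of those counted, lies inside that span. As to a further step of the class, its reaction energy at B3LYP-D3(BJ)/def2-SVP less 4.2 kcal/mol stands for the one at ωB97M-V/def2-TZVP; 2.7 kcal/mol is the margin (how far that span reaches from its median); what the margin covers is the shift's spread among the counted steps, not the error of either level. For this step the rule yields -21.2 kcal/mol less 4.2 kcal/mol, that is -25.4 kcal/mol; the value computed at ωB97M-V/def2-TZVP is -26.2 kcal/mol, 0.8 kcal/mol away, inside the margin.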